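The ring of four reacting atoms at the saddle point of `C=[CH2:3].C[N:2](O)[C:8](=O)O>>C=[CH:3][N:2](C)O.O=[CH:8]O` runs through C3, H3, C8 and N2. The steps of one class all share one pattern of changing bonds between the same elements; in this step a carbon-hydrogen bond forms, a carbon-nitrogen bond forms, a carbon-hydrogen bond breaks and a carbon-nitrogen bond breaks; the members are steps that start from two molecules, taken from a public data set and computed anew. For the class it counts which bonds change and which of them share an atom, nothing else in the molecules; no member has more than 9 non-hydrogen atoms.

One molecule is ethene, `C=[CH2:3]`: two carbon atoms joined by a double bond, each bearing two hydrogen atoms. C3 is one of these carbons, and H3 is one of its two hydrogens. The other molecule, `C[N:2](O)[C:8](=O)O`, is a carbamic acid substituted on nitrogen. N2 bears a methyl group, a hydroxy group and C8, and it carries no hydrogen. C8 is a carboxyl carbon: beside N2 it bears a doubly bonded oxygen and a hydroxy group. In the same step C3-H3 breaks on the ethene side, and N2-C8, the single bond between the nitrogen and the carboxyl carbon, breaks on the other. C8-H3 forms and N2-C3 forms. New in `C=[CH:3][N:2](C)O` is a nitrogen substituent on the double bond: C3 now bears N2 where it bore H3, and the nitrogen carries a vinyl group. New in `O=[CH:8]O`, formic acid, is a hydrogen on the carbonyl carbon: C8 now bears the former H3 where it bore N2.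

Both barriers count from the separated molecules, at B3LYP-D3(BJ)/def2-SVP, with geometries and harmonic frequencies of that level, as ideal gases at 298.15 K and 1 atm each; in this class two molecules meet at the saddle point. A Gibbs free energy of activation adds to the electronic barrier the changes in zero-point energy, thermal enthalpy and, times minus the temperature, entropy. The electronic barrier of this step, 75.9 kcal/mol, becomes 87.0 kcal/mol in free energy: the correction amounts to +11.1 kcal/mol. Two molecules become one unit at the saddle point, so free motion turns into vibration: the entropy term alone comes to +13.0 kcal/mol. The class is counted over 60 steps: their median correction is +11.3 kcal/mol, and four in five of them fall between +8.1 kcal/mol and +12.3 kcal/mol; the step told here lies inside that range. Adding 11.3 kcal/mol to the electronic barrier of each of these steps gave the one in free energy to within 3.2 kcal/mol in at least four cases in five: the margin to keep. Checked on this step itself: 87.2 kcal/mol from the rule, 87.0 kcal/mol from the calculation, a distance of 0.2 kcal/mol, inside the margin.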